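`O=[N+]([O-])c1ccc([C:9]#[N+:3][CH2-:2])cc1.c1coc([C:4]#[CH:6])c1`

Five reacting atoms make up the ring at the saddle point of this step, C9, N3 and C2 of one molecule with C4 and C6 of the other: `O=[N+]([O-])c1ccc([C:9]#[N+:3][CH2-:2])cc1.c1coc([C:4]#[CH:6])c1>>O=[N+]([O-])c1ccc([C:9]2=[N:3][CH2:2][C:4](c3ccco3)=[CH:6]2)cc1`. The step drawn here, read from left to right, is a 1,3-dipolar cycloaddition of a nitrile ylide to an alkyne. The ylide is neutral as a whole and is built around the chain C9, N3 and C2. As drawn, C9 is joined to N3 by a triple bond and bears a benzene ring, on which a nitro group stands para to C9. N3 carries a formal positive charge, and C2, a methylene carbon, carries a formal negative charge. The alkyne is a terminal one, with a triple bond between C4 and C6. C6 bears a hydrogen, and C4 bears a furan ring through the ring carbon next to the furan oxygen. Two bonds form, one at each end of the chain. C9-C6 forms between the aryl-bearing carbon of the ylide and the hydrogen-bearing carbon of the alkyne. C2-C4 forms between the methylene carbon and the furan-bearing carbon. C9-N3 drops to a double bond, and C6-C4 drops to a double bond. No bond breaks in the drawing, and no atom leaves. The product holds a new five-membered ring of one nitrogen and four carbons. On this ring, C9 bears the nitrophenyl group, C4 the furan ring, C6 one hydrogen and C2 two hydrogens, while N3 bears no substituent and no formal charge. Counted from the separated molecules; in this class two molecules meet at the saddle point; all at B3LYP-D3(BJ)/def2-SVP in the gas phase, the geometries and harmonic frequencies too. Zero-point energy is what a molecule's vibrations keep at absolute zero; a barrier takes in its change from starting point to saddle point. A correction of +0.6 kcal/mol leads from 2.5 kcal/mol in electronic energy to 3.1 kcal/mol with zero-point energy. 31 reactions of the class are counted: their median correction is +0.7 kcal/mol, and four of five run from +0.4 kcal/mol to +1.1 kcal/mol. For a further reaction of the class: its electronic barrier plus 0.7 kcal/mol, margin 0.4 kcal/mol: enough in at least four of five counted reactions. Here: 3.2 kcal/mol by the sum, 3.1 kcal/mol by the calculation: 0.1 kcal/mol apart, inside the margin.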